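How high is the barrier for this step, and what does the metal do on the way up? I start with the drawing and read it slowly, label by label.

`[Rh+2:6]<-1<-2<-3<-4(<-[n:5]5c(=O)[nH]c(cc5-c5cc6cn[nH]c6c[cH:3]5)-c5cc(ccc5)Cl)([O:2]C(C(C)(C)C)=[O:1])<-[c]5([c]1(C)[c]4(C)[c-]2(C)[c]53C)C>>[Rh+2:6]<-1<-2<-3<-45(<-[n:5]6c([nH]c(cc6-c6[c:3]5cc5c(cn[nH]5)c6)-c5cc(Cl)ccc5)=O)(<-[c]5(C)[c]1([c]2([c]3(C)[c-]45C)C)C)<-[O:2]=C([OH:1])C(C)(C)C`

The neural network potential OrbMol v2 gave the energies and structures.

Arrows in the drawing mark ligand atoms that lend electrons to the metal, and arrows from neighbouring carbons stand together for one side-on hold. The ligands of Rh6 at the start include pentamethylcyclopentadienyl and pivalate. The third donor on Rh6 is N5, a nitrogen in a six-membered ring. That ring has a carbonyl carbon beside N5, then a second ring nitrogen carrying hydrogen, then a carbon carrying a chlorophenyl group. On the other side of N5, a ring carbon carries a benzene ring, and this benzene ring is fused to a five-membered ring with two adjacent nitrogens. C3 belongs to the benzene ring and sits beside the carbon of the link between the two rings. In the carboxylate, O2 sits on the metal and O1 hangs free, and that free arm is the one to watch.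

What happens here is a carbon-hydrogen cleavage at rhodium in which a bound carboxylate takes the hydrogen.

By the drawing, Rh6-C3 and H3-O1 form, and C3-H3 breaks. In the end drawing, Rh6, N5, the two carbons of the link and C3 make up a new five-membered ring, and pivalic acid stays on the metal through its carbonyl oxygen O2.

The drawing leaves a few things open. How far has H3 travelled between C3 and O1 at the saddle, and how straight is its path? Does the metal keep its hold on O2 and N5 along the way? I take the new metal-carbon contact first.

Rh6-C3 runs from 2.67 Å in the starting form to 2.24 Å at the top of the barrier and to 2.04 Å in the final form. In the starting form C3-H3 is 1.09 Å, at the top of the barrier 1.32 Å; at the top of the barrier H3-O1 is 1.34 Å, in the final form 0.98 Å. At the top of the barrier the angle C3-H3-O1 comes to 161°. At the top of the barrier the angle O2-Rh6-C3 comes to 101°. At the top of the barrier Rh6-O2 is 2.09 Å; it is 2.04 Å in the starting form and 2.17 Å in the final form. Rh6-N5 moves from 2.12 Å in the starting form to 2.11 Å at the top of the barrier and to 2.09 Å in the final form. The angle N5-Rh6-C3 is 76° at the top of the barrier and 78° in the final form.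

Now for the energies, and first what they stand on.

OrbMol v2 imitates ωB97M-V/def2-TZVPD; a small network trained at that level on like steps corrected its electronic energies.

The system is a singly charged cation, treated without a counterion. The start is the form with one carboxylate arm free, and the cost of getting there from the chelate is not counted.

Gas-phase electronic energy is meant, measured from the starting minimum.

The path makes a climb of 7.4 kcal/mol to the saddle point.

The path started from one starting conformer.

Counted from the start, the final form is 9.9 kcal/mol lower. Zero-point energy is left out of the electronic energies, and a hydrogen moves in this step.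

The remaining steps of the cycle were left out.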